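Which bonds have to be made and broken in `CS[C@@H]1C[C@:8]2(C)[N:7]=[CH:1][C@H:3]1[N:2]=[N:6]2>>CS[C@@H]1C[C:8](C)=[N:7][CH:1]=[CH:3]1.[N:2]#[N:6]`, and what barrier does this step have?

The step drawn here, read from left to right, is a retro-Diels-Alder loss of dinitrogen from the bicyclic adduct of an azine and an alkene.

C8-N6 and N2-C3 are the two bonds that break, and no bond forms between atoms that were apart. The reactant `CS[C@@H]1C[C@:8]2(C)[N:7]=[CH:1][C@H:3]1[N:2]=[N:6]2` is a bicycle with bridgeheads C8 and C3, linked by three bridges of two atoms each. One bridge is N7 and C1, joined by a double bond; another is N2 and N6, also joined by a double bond; the third is a methylene on C8 and, on C3, a ring carbon that bears a methylthio group. C8 also carries a methyl group, and C1 and C3 each carry a hydrogen. Loss of N2 and N6 leaves the single six-membered ring of `CS[C@H]1[CH:3]=[CH:1][N:7]=[C:8](C)C1`, in which N7 is the one nitrogen. In that ring C8-N7 rises to a double bond, C3-C1 rises to a double bond and C1-N7 drops to a single bond. C8 now bears the methyl group, the methylene and N7. N6-N2 rises to a triple bond in `N#N`.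

Counted from the reactant at its lowest located minimum: electronic energies, gas phase, geometries from B3LYP-D3(BJ)/def2-SVP throughout. At B3LYP-D3(BJ)/def2-SVP this step's barrier is 6.0 kcal/mol, at ωB97M-V/def2-TZVP 9.9 kcal/mol: a move by +3.9 kcal/mol. Eight of ten of the 376 steps of its class computed alike show a move between +2.8 kcal/mol and +3.8 kcal/mol, with a median of +3.3 kcal/mol: this step lies over the upper end of that span. What carries over to a next step computed alike is the barrier at B3LYP-D3(BJ)/def2-SVP plus the class's median, with an allowance of 0.5 kcal/mol, as an estimate of the barrier at ωB97M-V/def2-TZVP: in the class itself that held for eight of ten or more of the steps. Taken as it is, this step's barrier at B3LYP-D3(BJ)/def2-SVP misses the one at ωB97M-V/def2-TZVP by 3.9 kcal/mol; once the median is added the distance is 0.6 kcal/mol (the sum: 9.3 kcal/mol): outside the allowance. This step is one of the 376 steps counted.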